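Notes to self on this step. The alkene `CO[C:9]1=[CH:8]CCCC1` is a six-membered ring with a methoxy group on it. That methoxy group sits on C9, and C8, the other alkene carbon, carries one hydrogen and a ring methylene. The peracid `C[C:6](=[O:3])[O:1][OH:2]` has H2 on O2, O2 joined to O1, and O1 on C6, which also carries O3 as its carbonyl oxygen and a methyl group.

The whole step as drawn: `CO[C:9]1=[CH:8]CCCC1.C[C:6](=[O:3])[O:1][OH:2]>>CO[C@:9]12CCCC[C@H:8]1[O:2]2.C[C:6]([OH:3])=[O:1]`. The step drawn here, read from left to right, is an epoxidation of an alkene by a peracid (the Prilezhaev reaction). As drawn, C9-O2, C8-O2 and H2-O3 form, while O2-H2 and O2-O1 break. So O2 ends up bonded to both C9 and C8, and H2 ends up on O3.

From these structures the forecaster reasoned that the methoxy group on C9 would make the double bond markedly nucleophilic. It expected the barrier to lie well below that of a simple alkene. It reasoned that the proton transfer would be part of the same motion but would trail the first carbon-oxygen bonding. The forecaster argued that the departing fragment should become basic enough to take H2 only once the peroxide bond had stretched. It concluded that C9-O2 should change before H2-O3. The forecaster judged that the activated alkene and a strongly exothermic step should both favour an early transition state. It expected a path in two stages through a single transition state, with a distinct second phase on the descent in which the proton would shift and O2-O1 would finally part.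

Now the path. Here the level is B3LYP-D3(BJ)/def2-SVP in the gas phase, energies are told in electronic energy and a barrier is measured from the complex of the two partners, save where something else is named. Also, by bond order is meant the Wiberg bond order in the IAO basis. Take O2 and the bonds in play around it: at 2% of the stretch of the path in which the bonds change, the electronic energy at B3LYP-D3(BJ)/def2-SVP in the gas phase is 8.0 kcal/mol above the complex of the two partners, with C9-O2 at 2.65 Å (bond order 0.04), C8-O2 at 2.34 Å (0.09), H2-O3 at 1.76 Å (0.09), O2-H2 at 0.99 Å (0.76), O2-O1 at 1.55 Å (0.84).

Where does the transition state lie? The transition state lies at 19% of the stretch of the path in which the bonds change. Regarding position, the blind forecast that the transition state would be early holds: early or late is judged here by the bond orders: on average the several forming and breaking bonds have come 20% of their way at the transition state (early under 40%, late over 60%), which makes it early; the place on the way, in per cent of the stretch, is a second measure. How high is that point? In the calculation the climb amounts to a barrier of 22.1 kcal/mol at ωB97M-V/def2-TZVP//B3LYP-D3(BJ)/def2-SVP in the gas phase, in electronic energy, above the complex of the two partners. Along the path itself the computed figure is a barrier of 12.2 kcal/mol at B3LYP-D3(BJ)/def2-SVP in the gas phase, in electronic energy, above the complex of the two partners. The blind forecast of 12.0 kcal/mol for the barrier in electronic energy above the complex of the two partners at B3LYP-D3(BJ)/def2-SVP in the gas phase turned out 0.2 kcal/mol too low, which counts as a hit.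

And how do the bonds compare at that saddle? At the transition state, O2-O1 is further along than C9-O2, and at the transition state, C9-O2 is less advanced than C8-O2.

Do the bonds change together or one after the other? Along the path C9-O2 lags behind O2-O1, and along the path C8-O2 changes before H2-O3. Along the path H2-O3 and O2-H2 change together. Put in figures, O2-O1 has made half of its change by 22% of the stretch of the path in which the bonds change, and C9-O2 has made half of its change by 75% of that stretch. As for C9-O2 set against H2-O3, the blind forecast that C9-O2 would change before H2-O3 along the path stays open: the calculation does not settle it.

Now O2-O1 and C8-O2 once more: at 51% of the stretch of the path in which the bonds change, the electronic energy at B3LYP-D3(BJ)/def2-SVP in the gas phase is 6.2 kcal/mol below the complex of the two partners, with C9-O2 at 2.16 Å (bond order 0.24), C8-O2 at 1.52 Å (0.85), H2-O3 at 1.63 Å (0.19), O2-H2 at 1.04 Å (0.66), O2-O1 at 2.22 Å (0.08). The guess that O2-O1 would finally part in the same phase as the proton shift does not hold: that bond is all but broken here, while H2 is still on O2. The point at 51% of that stretch is not the path's end: its energy stands 48.7 kcal/mol above the minimum at the product end of the path. The calculation gives a reaction energy of -54.9 kcal/mol at B3LYP-D3(BJ)/def2-SVP in the gas phase, in electronic energy, between the minima at the two ends of the path. The blind forecast that the path would run in two stages holds: the path runs in two stages through a single transition state, with no minimum between them.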